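The trifluoroacetyl member: `C[S@@:2](=[O:3])[CH2:6][CH2:1]C(=O)C(F)(F)F>>C[S:2][OH:3].O=C(C(F)(F)F)[CH:1]=[CH2:6]`

The formyl member: `C[S@@:2](=[O:3])[CH2:6][CH2:1]C=O>>C[S:2][OH:3].O=C[CH:1]=[CH2:6]`

One class holds both reactions shown: taken from left to right as drawn, either one is a sulfoxide syn elimination.

Same in both: the left-hand side is a single molecule, and its reacting atoms are identical in the two members. S2 is the sulfoxide sulfur, carrying a methyl group and O3 and bonded to C6; C6 is a methylene carbon bonded to C1; C1 carries H1. The right-hand side is two separate molecules each time. One of them is the same molecule for both members: the methyl group on S2, S2 bonded to O3, O3 bonded to the former H1. The other holds C1 and C6 as an alkene unit, with C6 at the methylene end. Between the two sides, H1-O3 forms, H1-C1 breaks and C6-S2 breaks. C1-C6 rises to a double bond, and the sulfur-oxygen bond, drawn double on the left, is drawn single on the right. The changed group is the one on C1: a trifluoroacetyl group in the trifluoroacetyl member, a formyl group in the formyl member. Its carbonyl carbon is bonded directly to C1, an atom whose bonds change, on both sides of the arrow. The two groups part one atom beyond C1: that carbonyl carbon bears a trifluoromethyl group in the trifluoroacetyl member and a hydrogen in the formyl member.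

The four numbers rest on the structures optimised in the gas phase; a difference of 1.0 kcal/mol or less is too close to call; above that, the lower reaction energy is the more negative or less positive one; the reaction energies compared are electronic ones, from the single level B3LYP-D3(BJ)/def2-SVP; right-hand side less left-hand side, taken between the separate, relaxed molecules of the two sides: that is either member's reaction energy.

Taken in the gas phase, the reaction energy is 13.8 kcal/mol in the trifluoroacetyl member's case and 11.4 kcal/mol in the formyl member's: the formyl member is lower in reaction energy by 2.4 kcal/mol.

The trifluoroacetyl member's reaction energy in a conductor-like polarizable continuum model of acetonitrile amounts to 14.4 kcal/mol, the formyl member's to 10.9 kcal/mol, so that the formyl member lies 3.5 kcal/mol lower.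

The difference, the formyl member's reaction energy less the trifluoroacetyl member's, is itself a reaction energy: that of a formal exchange, the formyl member's reaction run forwards and the trifluoroacetyl member's run backwards.

Putting the conductor-like model of acetonitrile in place of the gas phase shifts the trifluoroacetyl member's reaction energy by +0.6 kcal/mol and the formyl member's by -0.5 kcal/mol; the difference was -2.4 kcal/mol and becomes -3.5 kcal/mol: a change of 1.1 kcal/mol.

For this class the count runs over 80 pairs, which draw on 76 reactions: by size, reaction energies shift by 0.8 kcal/mol in the median and differences change by 0.9 kcal/mol; eight in ten differences change by no more than 1.9 kcal/mol; a lower member can be named in the gas phase in 46 pairs: in the conductor-like model of acetonitrile the same member is lower in 37, the other in none, and the call is too close in 9; this pair is one of the pairs counted for the class.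

On a further pair from this class, the difference in the conductor-like model of acetonitrile can be put equal to the one in the gas phase, a rule that is off by 1.9 kcal/mol or less eight times out of ten; the lower member stays the lower in 37 of 46 pairs that can be ranked; for a single reaction energy the median shift, 0.8 kcal/mol, is not above the 0.9 kcal/mol by which a difference changes; the counts compare one setting with the other and give no verdict on the continuum model.

In this pair the difference changes by 1.1 kcal/mol, within the rule's 1.9 kcal/mol; the formyl member stays the lower member, in the gas phase and in the conductor-like model of acetonitrile.

How often such an estimate holds was counted on some computed cases of the class; for further cases it may hold less often.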